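`COc1cc[c:4]([O:7]/[C:5](C(F)(F)F)=[N:6]/C)cc1>>COc1cc[c:4]([N:6](C)[C:5](C(F)(F)F)=[O:7])cc1`

`C/[N:6]=[C:5](\C(F)(F)F)[O:7][c:4]1ccc([N+](=O)[O-])cc1>>C[N:6]([C:5](C(F)(F)F)=[O:7])[c:4]1ccc([N+](=O)[O-])cc1`

As drawn, from left to right, either reaction is a Chapman rearrangement.

What stays the same in both reactions is the working end of the molecule. Each starting material is an aryl imidate: a benzene ring joined through oxygen O7 to carbon C5, and C5 carries a trifluoromethyl group and a double bond to nitrogen N6, which bears a methyl group. The ring carbon tied to O7 is C4. In the methoxy member and the nitro member alike, the ring moves from oxygen to nitrogen: C4-N6 forms and C4-O7 breaks. In the same step, O7-C5 rises to a double bond and C5-N6 drops to a single bond. The methyl group stays on N6 and the trifluoromethyl group stays on C5.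

The one group that is changed sits on the ring. The methoxy member has a methoxy group and the nitro member a nitro group, each on the ring carbon straight across from C4, the para position. That carbon is neither a reacting atom nor next to one: two ring carbons lie between it and C4, whichever way round the ring you count.

Each product is a tertiary amide. C5 is now the carbonyl carbon, bonded to O7, N6 and the trifluoromethyl group, while N6 carries the methyl group, C5 and the ring through C4. The methoxy member gives the para-methoxyphenyl amide and the nitro member the para-nitrophenyl amide.

Both media use one set of geometries, optimised in the gas phase; no lower barrier is named where the two lie within 1.0 kcal/mol; electronic energy and the level B3LYP-D3(BJ)/def2-SVP apply to every barrier here; the two barriers have the same kind of zero: the reactant at its lowest located minimum.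

The methoxy member comes to a barrier of 45.8 kcal/mol in the gas phase, the nitro member to one of 40.5 kcal/mol: the nitro member has the lower barrier, by 5.3 kcal/mol.

In a conductor-like polarizable continuum model of acetonitrile the calculation gives 43.9 kcal/mol for the methoxy member and 36.5 kcal/mol for the nitro member; between the two lies a gap of 7.4 kcal/mol, the nitro member being the lower.

From the gas phase to the conductor-like model of acetonitrile the methoxy member's barrier moves by -1.9 kcal/mol and the nitro member's by -4.0 kcal/mol; the gap between the two, counted as the nitro member's barrier less the methoxy member's, changes from -5.3 kcal/mol to -7.4 kcal/mol, by 2.1 kcal/mol.

Taking the counted pairs of the class together, 178 pairs of 132 reactions, the same change of medium moves a barrier by 2.1 kcal/mol in the median and a pair's gap by 0.7 kcal/mol, sizes without sign; eight of ten gaps move by 1.6 kcal/mol or less; of the 99 pairs whose gap is called in the gas phase, the order in the conductor-like model of acetonitrile is the same in 77, the reverse in none and too close to call in 22; this pair is among those counted.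

For a further pair of this class, the gap in the gas phase stands for the gap in the conductor-like model of acetonitrile, give or take 1.6 kcal/mol in eight cases of ten; a barrier by itself moves by 2.1 kcal/mol in the median, at least twice as far as a gap (0.7 kcal/mol); what is counted is what the change of medium does to a pair's gap, not the error of the continuum model.

With 2.1 kcal/mol, the move of this pair's gap lies beyond the allowance of 1.6 kcal/mol; the nitro member has the lower barrier in the gas phase and in the conductor-like model of acetonitrile alike: the order holds.

How often such an estimate holds was counted on some computed cases of the class; for further cases it may hold less often.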